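Student: What has to happen for this step to go from left to right: `CC(C)(C)[N+:5](=[CH2:8])[O-:2].NC(=O)[CH:6]=[CH2:1]>>CC(C)(C)[N:5]1[CH2:8][C@H:6](C(N)=O)[CH2:1][O:2]1`?

Tutor: Let us begin with the bonds. Two bonds form, C8-C6 and O2-C1. Two drawn double bonds change as well: C8-N5 drops to a single bond, and C6-C1 drops to a single bond. The step drawn here, read from left to right, is a 1,3-dipolar cycloaddition of a nitrone to an alkene.

Now read the two partners atom by atom. In `CC(C)(C)[N+:5](=[CH2:8])[O-:2]`, N5 carries the tert-butyl group, a double bond to C8 and a single bond to O2; N5 bears a formal positive charge and O2 a formal negative one. In `NC(=O)[CH:6]=[CH2:1]`, C6 and C1 share the double bond, C6 carries the carbamoyl group, and C1 is a methylene end.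

Join C8 to C6 and O2 to C1, and a ring closes through N5. In `CC(C)(C)[N:5]1[CH2:8][C@H:6](C(N)=O)[CH2:1][O:2]1`, that ring has five members, O2, N5, C8, C6 and C1, the formal charges are gone, the tert-butyl group stays on N5 and the carbamoyl group stays on C6. The calculation follows the endo transition state, in the s-cis form: the reacting atoms form a ring of five atoms there, and the non-reacting carbonyl group on C6 has its oxygen on the same side of its bond to C6 as the double bond C6-C1.

Two conventions for what comes. The level is B3LYP-D3(BJ)/def2-SVP in the gas phase, the energies are given in electronic energy and a barrier is counted from the complex of the two partners, unless something else is named. Also, by bond order is meant the Wiberg bond order in the IAO basis.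

We can now walk along the path from the left-hand side. Where does the transition state lie? The transition state lies at 52% of the stretch of the path in which the bonds change. Now to the atoms C8, C6, O2 and C1: the point at 52% of the stretch of the path in which the bonds change has an electronic energy at B3LYP-D3(BJ)/def2-SVP in the gas phase of 11.6 kcal/mol above the complex of the two partners, with 2.18 Å for C8-C6 (bond order 0.38), 1.92 Å for O2-C1 (0.49).

How high is this climb? The calculation gives an 11.6 kcal/mol barrier in electronic energy above the complex of the two partners at B3LYP-D3(BJ)/def2-SVP in the gas phase. Right beside it stands a 13.9 kcal/mol barrier in electronic energy above the complex of the two partners at ωB97M-V/def2-TZVP//B3LYP-D3(BJ)/def2-SVP in the gas phase.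

Is the transition state early, central or late? Early or late is judged here by the bond orders: on average the two forming bonds have come 43% of their way at the transition state (early under 40%, late over 60%), which makes it central; the place on the way, in per cent of the stretch, is a second measure. The path runs in one stage.

Then look at C8-C6 and O2-C1 once more: the point at 99% of the stretch of the path in which the bonds change has an electronic energy at B3LYP-D3(BJ)/def2-SVP in the gas phase of 13.2 kcal/mol below the complex of the two partners, with 1.60 Å for C8-C6 (bond order 0.92), 1.46 Å for O2-C1 (0.93). The point at 99% of that stretch is not the path's end: its energy stands 4.6 kcal/mol above the minimum at the product end of the path. The step comes out with a -17.8 kcal/mol reaction energy in electronic energy between the minima at the two ends of the path at B3LYP-D3(BJ)/def2-SVP in the gas phase.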